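`CC(=O)O/[CH:7]=[CH:5]/[CH:2]=[CH2:8].c1ccc([CH:1]=[S:4])cc1`

One molecule carries the oxygen of an acetate ester on C7, one end of a four-carbon chain of alternating double and single bonds; the other end of that chain, C8, is a bare methylene. The second molecule has a phenyl ring on C1, and C1 carries a double bond to S4. The reaction as drawn is `CC(=O)O/[CH:7]=[CH:5]/[CH:2]=[CH2:8].c1ccc([CH:1]=[S:4])cc1>>CC(=O)O[C@@H:7]1[CH:5]=[CH:2][CH2:8][S:4][C@H:1]1c1ccccc1`. As drawn, from left to right, this step is a hetero-Diels-Alder reaction of a diene with a thiocarbonyl compound. The drawing demands two new bonds, C7-C1 and C8-S4, and these close a six-membered ring that contains sulfur. C5-C2 rises to a double bond, while C7-C5, C2-C8 and C1-S4 each drop to a single bond.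

How high is the saddle point between these structures, and what does that height depend on? The level is ωB97M-V/def2-TZVP//B3LYP-D3(BJ)/def2-SVP in the gas phase, the energies are given in electronic energy and a barrier is counted from the separated molecules, unless something else is named. The path computed for this step runs through the exo saddle point, though the endo one is lower in energy. The starting value for this step is a barrier of 8.3 kcal/mol above the separated molecules, in electronic energy at ωB97M-V/def2-TZVP//B3LYP-D3(BJ)/def2-SVP in the gas phase. Next in the series comes a barrier of 9.6 kcal/mol above the separated molecules, in electronic energy with zero-point energy at ωB97M-V/def2-TZVP//B3LYP-D3(BJ)/def2-SVP in the gas phase. The move to enthalpy brings a barrier of 8.9 kcal/mol above the separated molecules, in enthalpy at ωB97M-V/def2-TZVP//B3LYP-D3(BJ)/def2-SVP in the gas phase. The move to free energy brings a barrier of 23.8 kcal/mol above the separated molecules, in free energy (harmonic, 1 atm) at ωB97M-V/def2-TZVP//B3LYP-D3(BJ)/def2-SVP in the gas phase. The treatment of low modes after Grimme gives each vibration an entropy between that of a harmonic oscillator and that of a free rotor, closer to the rotor the softer the vibration, while zero-point energy and enthalpy stay harmonic. This treatment yields a barrier of 24.4 kcal/mol above the separated molecules, in free energy (low modes after Grimme, 1 atm) at ωB97M-V/def2-TZVP//B3LYP-D3(BJ)/def2-SVP in the gas phase. The remaining variable is the standard state. The harmonic treatment then comes to a barrier of 21.9 kcal/mol above the separated molecules, in free energy (harmonic, 1 M) at ωB97M-V/def2-TZVP//B3LYP-D3(BJ)/def2-SVP in the gas phase, and the treatment after Grimme comes to a barrier of 22.5 kcal/mol above the separated molecules, in free energy (low modes after Grimme, 1 M) at ωB97M-V/def2-TZVP//B3LYP-D3(BJ)/def2-SVP in the gas phase.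

From where is the barrier counted? The two molecules form a complex at the reactant end of the path, and this minimum offers a second zero. Counted from there, the step has a barrier of 10.8 kcal/mol above the complex of the two partners, in electronic energy at ωB97M-V/def2-TZVP//B3LYP-D3(BJ)/def2-SVP in the gas phase. The free-energy count from that zero gives a barrier of 14.2 kcal/mol above the complex of the two partners, in free energy (harmonic, 1 atm) at ωB97M-V/def2-TZVP//B3LYP-D3(BJ)/def2-SVP in the gas phase. Counted from the complex of the two partners the barrier in electronic energy at B3LYP-D3(BJ)/def2-SVP in the gas phase is 5.8 kcal/mol higher than counted from the separated molecules. Keep basis-set superposition in mind: with a double-zeta basis, partners that sit close use each other's basis functions, so the complex and the saddle point both come out a few kcal/mol too low relative to the separated molecules.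

Where does the step lead? The path shows a -29.1 kcal/mol reaction energy between the minima at the two ends of the path, in electronic energy at B3LYP-D3(BJ)/def2-SVP in the gas phase. The step has a -37.7 kcal/mol reaction energy between the minima at the two ends of the path, in electronic energy at ωB97M-V/def2-TZVP//B3LYP-D3(BJ)/def2-SVP in the gas phase.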